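Look at what is drawn before you think about energies. In `COC(=O)[N:5]=[N+:4]=[N-:6]` the ester group sits on N5, and the chain runs through N4 to the bare terminal nitrogen N6. In `CO[CH:2]=[CH2:8]` the methoxy group sits on C2, and its neighbour C8 is a bare methylene end. What can these two molecules do? They can join in two ways, and each way has its own name.

One way is the substituted carbon at terminal nitrogen path, `COC(=O)[N:5]=[N+:4]=[N-:6].CO[CH:2]=[CH2:8]>>COC(=O)[N:5]1[N:4]=[N:6][C@@H:2](OC)[CH2:8]1`: N5-C8 forms and N6-C2 forms. The other is the substituted carbon at substituted nitrogen path, `COC(=O)[N:5]=[N+:4]=[N-:6].CO[CH:2]=[CH2:8]>>COC(=O)[N:5]1[N:4]=[N:6][CH2:8][C@H:2]1OC`: N5-C2 forms and N6-C8 forms. On both, C2-C8 drops to a single bond and N5-N4 drops to a single bond. Each transition state has the reacting atoms in a ring of five atoms.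

What should you expect from the structures alone? The forecaster reasoned that the ester group on N5 would make this molecule the acceptor. It reasoned that the methoxy group on C2 would make the other molecule the donor. The forecaster thought that C8 would be the most nucleophilic site and that N6 would be the most electrophilic nitrogen. It argued that C8 should pair with N6 and that C2 should pair with N5. The forecaster judged that the rival pairing would reverse the natural charge match. The forecaster expected that the substituted carbon at substituted nitrogen path would have the lower barrier. The forecaster guessed a number for the gap that would separate the two paths.

Unless something else is named, barriers are counted from the separated molecules and given in electronic energy, in the gas phase, at ωB97M-V/def2-TZVP//B3LYP-D3(BJ)/def2-SVP. The blind forecast that the substituted carbon at substituted nitrogen path would have the lower barrier holds: the barrier in electronic energy above the separated molecules at ωB97M-V/def2-TZVP//B3LYP-D3(BJ)/def2-SVP in the gas phase on the substituted carbon at substituted nitrogen path, 17.7 kcal/mol, is lower than that on the substituted carbon at terminal nitrogen path, 25.3 kcal/mol. Turning to the size of the separation: the blind forecast of 4.0 kcal/mol for the gap by which the substituted carbon at substituted nitrogen path would lie below the other, both barriers taken in electronic energy above the separated molecules at ωB97M-V/def2-TZVP//B3LYP-D3(BJ)/def2-SVP in the gas phase, came out 3.6 kcal/mol too small.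

In the calculation, the barrier in electronic energy above the separated molecules at ωB97M-V/def2-TZVP//B3LYP-D3(BJ)/def2-SVP in the gas phase of the substituted carbon at substituted nitrogen path lies 7.6 kcal/mol below that of the substituted carbon at terminal nitrogen path. The substituted carbon at substituted nitrogen path is favoured over the substituted carbon at terminal nitrogen path, of the paths computed. Now a second set of energies for the same two saddle points: the barrier in electronic energy above the separated molecules at B3LYP-D3(BJ)/def2-SVP in the gas phase on the substituted carbon at terminal nitrogen path, 17.4 kcal/mol, is higher than that on the substituted carbon at substituted nitrogen path, 9.9 kcal/mol. And the step as a whole? Here the reaction energy in electronic energy between the separate, relaxed molecules of the two sides at ωB97M-V/def2-TZVP//B3LYP-D3(BJ)/def2-SVP in the gas phase on the substituted carbon at terminal nitrogen path, -29.2 kcal/mol, is higher than that on the substituted carbon at substituted nitrogen path, -31.1 kcal/mol.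

Then come the transition states themselves. What tells them apart? You need two measures for that, and bond orders are Wiberg bond orders in the IAO basis and charges are IAO charges, at B3LYP-D3(BJ)/def2-SVP. How far have the forming bonds come? The mean share of their change in bond order that the two forming bonds have made at the transition state of the substituted carbon at terminal nitrogen path, 35%, and that at the transition state of the substituted carbon at substituted nitrogen path, 33%, are about the same. The transition state is early in both paths.

How evenly do the two bonds form on each path? The synchronicity at the transition state of the substituted carbon at terminal nitrogen path, 1.00, is larger than that at the transition state of the substituted carbon at substituted nitrogen path, 0.66. At the transition state of the substituted carbon at substituted nitrogen path, N6-C8 is further along than N5-C2.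

Now you can go through the charges, atom by atom. The charge on N6 at the transition state of the substituted carbon at terminal nitrogen path, -0.17 e, is more negative than that at the transition state of the substituted carbon at substituted nitrogen path, -0.12 e. The two carbons of one path show 0.06 e on C2 at the transition state of the substituted carbon at terminal nitrogen path and -0.26 e on C8. Those of the other path show 0.14 e on C2 at the transition state of the substituted carbon at substituted nitrogen path and -0.32 e on C8. Then comes the nitrogen that carries the ester group: the charge on N5 at the transition state of the substituted carbon at substituted nitrogen path, -0.29 e, is more negative than that at the transition state of the substituted carbon at terminal nitrogen path, -0.21 e.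

Does the charge on N5 go along with the barrier?

In this pair the lower barrier in electronic energy above the separated molecules at ωB97M-V/def2-TZVP//B3LYP-D3(BJ)/def2-SVP in the gas phase goes with the more negative charge on N5 at the transition state.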